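Which bonds have to be made and broken, and between which named atoms, in `CC[C:4](CC(F)F)([CH2:6]C)[S@:1](C)=[O:5]>>CC/[C:4](CC(F)F)=[CH:6]/C.C[S:1][OH:5]`? As drawn, from left to right, this step is a sulfoxide syn elimination. H6-O5 forms, H6-C6 breaks, C4-S1 breaks, and C6-C4 rises to a double bond. The reactant `CC[C:4]([CH2:6]C)(CC(F)F)[S@:1](C)=[O:5]` is one neutral molecule, and its sulfur atom S1 is drawn with a defined configuration. S1 carries a methyl group, O5 and C4, and the link from S1 to O5 is drawn double. C4 carries S1, C6, an ethyl group and a difluoroethyl group whose two fluorine atoms sit on the terminal carbon. C6 is the methylene carbon of a second ethyl group, bearing H6, one further hydrogen and a methyl group. In the alkene `C/[CH:6]=[C:4](/CC)CC(F)F`, C4 bears the ethyl and difluoroethyl groups, C6 bears the methyl group and one hydrogen, and the methyl group is drawn trans to the ethyl group. In the second product `C[S:1][OH:5]`, S1 bears the methyl group and a single link to O5, and O5 bears the former H6. The barriers told here are electronic energies, all at B3LYP-D3(BJ)/def2-SVP; a solvent model enters by single points alone, on the geometries optimised in the gas phase; as its zero a barrier has the reactant at its lowest located minimum. For this step a barrier of 23.3 kcal/mol in a conductor-like polarizable continuum model of acetonitrile stands beside one of 22.6 kcal/mol in the SMD (solvation model based on density) continuum model of acetonitrile, a shift of -0.7 kcal/mol with the change of model. Across the 117 steps counted in this class, the same change of model shifts the barrier by -0.7 kcal/mol in the median, and by -1.0 kcal/mol to -0.4 kcal/mol in eight of ten; this step is not one of the counted; it lies within that span. Should a further step of the class come up, its barrier in the conductor-like model of acetonitrile less 0.7 kcal/mol stands for the one in the SMD model of acetonitrile, plus or minus 0.3 kcal/mol (so far does the span reach from its median); the margin takes up the spread of the shift: how near a continuum model comes to a real solvent is another matter. For the step at hand, 23.3 kcal/mol less 0.7 kcal/mol gives 22.6 kcal/mol, the very value computed in the SMD model of acetonitrile, to the tenth; the barrier in the conductor-like model of acetonitrile, left as it is, lies 0.7 kcal/mol from the value computed in the SMD model of acetonitrile. On the same geometries the more reliable ωB97M-V/def2-TZVP puts this step's gas-phase barrier 11.4 kcal/mol higher than B3LYP-D3(BJ)/def2-SVP does.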